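Which bonds have to change, and between which atoms, when `CO/[C:8](=[N:1]\C)[N-:4][N+:5]#[C:6]c1cc(F)cc(F)c1>>CO[c:8]1[n:1](C)[c:6](-c2cc(F)cc(F)c2)[n:5][n:4]1` is read from left to right?

The step drawn here, read from left to right, is a ring closure of an N-imidoyl nitrile imine to a 4H-1,2,4-triazole.

One bond has to be made, C6-N1, and no bond of the reactant has to break. In the reactant, the atoms C6, N5, N4, C8 and N1 form an open chain with C6 and N1 as its two ends. C6 is triply bonded to N5, which carries the formal positive charge. N5 is bonded to N4, which carries the formal negative charge. N4 is singly bonded to C8, and C8 is doubly bonded to N1. C8 also bears the methoxy group, N1 bears the methyl group, and C6 bears a phenyl ring with a fluorine atom at each meta position.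

The new bond C6-N1 joins the two ends of the chain, so a ring of five atoms closes. The product carries no formal charges. In a Kekulé drawing of the product, C6-N5 drops to a double bond, C8-N1 drops to a single bond, and N4-C8 rises to a double bond. N1, the ring nitrogen with the methyl group, stands between C6 and C8, while N4 and N5 are ring neighbours that carry no substituent.

Every structure stays as optimised in the gas phase; a solvent model changes the energy alone; the barriers told here are electronic energies, all at B3LYP-D3(BJ)/def2-SVP; every barrier is taken from the reactant at its lowest located minimum. From the gas phase to a conductor-like polarizable continuum model of acetonitrile this step's barrier goes from 5.4 kcal/mol to 6.7 kcal/mol: a change of +1.3 kcal/mol. With 65 steps of this class counted, the shift of the barrier has +0.9 kcal/mol as its median and +0.1 kcal/mol to +1.4 kcal/mol as the span of eight in ten; this step belongs to those counted and lies within that span. As for a further step of this class, the barrier in the conductor-like model of acetonitrile is estimated as the one in the gas phase plus 0.9 kcal/mol; the margin on that is 0.8 kcal/mol, the span's greatest distance from the median; the margin speaks of the shift alone and leaves open whether the continuum model is right; with 0.8 kcal/mol of margin on 0.9 kcal/mol, eight cases of ten share the sign of the shift, while its size runs from +0.1 kcal/mol to +1.4 kcal/mol: which way is settled, how far is not. With this step's own numbers the rule reads 5.4 kcal/mol plus 0.9 kcal/mol, or 6.3 kcal/mol; computed in the conductor-like model of acetonitrile, the barrier is 6.7 kcal/mol, a distance of 0.4 kcal/mol, inside the margin; without the 0.9 kcal/mol of the rule the gap is 1.3 kcal/mol.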